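The first thought on seeing this pair of structures goes to the atoms that have to change partners: `C[S@@:6](=O)[O:3][CH2:7][C:5](c1ccco1)=[CH2:4]>>C[S@:6](=O)([CH2:4][C:5](c1ccco1)=[CH2:7])=[O:3]`. As drawn, from left to right, this step is a [2,3] rearrangement of an allyl sulfinate to an allyl sulfone. In the drawing, S6 carries a methyl group and two oxygens, and O3 ties it to C7. C5 bears the furyl ring and stands between C7 and the methylene end C4. The C4-S6 bond forms and the C7-O3 bond breaks. C4-C5 drops to a single bond, and C5-C7 and O3-S6 each rise to a double bond.

The forecaster reasoned that a lone pair on S6 would reach across the cyclic array of S6, O3, C7, C5 and C4 to bond to C4. It reasoned that the electrons would move in a closed loop. The barrier should therefore be that of a pericyclic process and not that of an ionic fragmentation. The furyl ring was thought to be cross-conjugated with both ends of the allyl unit. That ring should leave the barrier close to that of a bare allyl sulfinate. The forecaster expected the forming carbon-sulfur distance to stay beyond a normal bond. It expected the breaking carbon-oxygen bond to be stretched as well. The forecaster pictured a central transition state, because both bond changes in a cyclic loop would have to be underway together.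

How high is the climb? Barriers are counted from the reactant at its lowest located minimum; unless something else is named they are given in electronic energy, in the gas phase, at ωB97M-V/def2-TZVP//B3LYP-D3(BJ)/def2-SVP. The calculation gives a barrier of 38.9 kcal/mol in electronic energy above the reactant at its lowest located minimum at ωB97M-V/def2-TZVP//B3LYP-D3(BJ)/def2-SVP in the gas phase. The blind forecast of 27.0 kcal/mol for the barrier in electronic energy above the reactant at its lowest located minimum at ωB97M-V/def2-TZVP//B3LYP-D3(BJ)/def2-SVP in the gas phase was 11.9 kcal/mol too low. Set beside that climb is a -11.0 kcal/mol reaction energy in electronic energy between the separate, relaxed molecules of the two sides at ωB97M-V/def2-TZVP//B3LYP-D3(BJ)/def2-SVP in the gas phase.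

The saddle point itself has a single imaginary frequency of 351i cm-1. Of the forming bond, the optimised structures give C4-S6 at 1.83 Å at the product end of the path and C4-S6 at 2.50 Å at the transition state. The forecast of 2.45 Å for C4-S6 was 0.05 Å too short, which counts as a hit. For the breaking bond, the corresponding pair is C7-O3 at 1.43 Å at the reactant end of the path and C7-O3 at 2.05 Å at the transition state. The forecast of 2.00 Å for C7-O3 was 0.05 Å too short, which counts as a hit.

Where do the electrons stand at that point? The charges are IAO charges and the bond orders are of Wiberg's kind, in the IAO basis, at B3LYP-D3(BJ)/def2-SVP. The sulfur centre carries S6 with a charge of 1.23 e at the reactant end of the path and then S6 with a charge of 1.46 e at the transition state. Its bridging oxygen has O3 with a charge of -0.58 e at the reactant end of the path and then O3 with a charge of -0.75 e at the transition state. The saddle point shows a C4-S6 bond order of 0.24 and a C7-O3 bond order of 0.37. Within the allyl unit the computed structure has a C5-C7 bond order of 1.37 and a C4-C5 bond order of 1.41, and the link from sulfur to the bridging oxygen has an O3-S6 bond order of 1.01. In the motion across the saddle, C4-S6 makes up 16% of the stretching of the two forming and breaking bonds in the imaginary mode, and C7-O3 makes up 84% of the stretching of the two forming and breaking bonds in the imaginary mode. As for bond order, C4-S6 stands at 33% of its change in bond order at the transition state, and C7-O3 stands at 61% of its change in bond order. The two forming and breaking bonds have made 47% of their change in bond order on average. On the look of the saddle point, the blind forecast that the transition state would be central holds: the saddle point is central.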